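The bonds at stake in `COC[C:7](=[O:9])/[CH:8]=[CH:5]\[O:1][C:6](C)=O>>COC/[C:7]([O:9][C:6](C)=O)=[CH:8]/[CH:5]=[O:1]` are these: O9-C6 forms and O1-C6 breaks, which carries the acetyl carbon C6 from O1 over to O9. The starting material is an enol acetate with a ketone on the other end of its double bond. That double bond joins C5 and C8, each with one hydrogen, and C7 and O1 are drawn cis across it. O1 sits on C5 and links it to C6, which bears a methyl group and its own carbonyl oxygen. C8 is joined to the ketone carbon C7, whose carbonyl oxygen is O9 and whose other neighbour is a methoxymethyl group. Along the chain between the two oxygens, the drawn bonds swap over: O9-C7 drops to a single bond, C7-C8 rises to a double bond, C8-C5 drops to a single bond and C5-O1 rises to a double bond. The product is an enol acetate at the former ketone, with an aldehyde at C5.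

Of this reaction's class 38 reactions are computed by us and summarised on a card (the numbers of one class's reactions, counted together); each is, as drawn, a 1,5-shift of an acyl group between the two oxygens of an enol ester of a 1,3-dicarbonyl compound; without exception they start from an enol formate, acetate or other ester formed at the acetyl group of a 1,3-diketone, or an enol acetate formed at the formyl group of a 3-oxoaldehyde; they have 9 to 13 non-hydrogen atoms in all. Electronic energies throughout, at ωB97M-V/def2-TZVP//B3LYP-D3(BJ)/def2-SVP in the gas phase; barriers are measured from the minimum at the reactant end of the path. The card's median barrier is 14.3 kcal/mol, and eight of ten of its barriers lie between 11.6 kcal/mol and 15.7 kcal/mol. As an estimate for a member left out, the median of the others has a mean absolute error of 1.5 kcal/mol; for 71% of the members it lies within two kcal/mol. This reaction's own estimate, made without it, is 14.3 kcal/mol. For this reaction the calculation gives a barrier of 15.8 kcal/mol. Of the card's barriers eight in ten fill a range, and this one lies at its upper edge, within 0.1 kcal/mol of that end. The estimate missed by 1.5 kcal/mol, too low; that is about as large as the card's mean error of 1.5 kcal/mol. At the saddle point, eight of ten of the card's reactions show O9-C6 at 1.67 Å to 1.77 Å; estimate 1.74 Å, calculation 1.77 Å; eight of ten of the card's reactions show O1-C6 at 1.67 Å to 1.78 Å; estimate 1.74 Å, calculation 1.78 Å.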